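Student: For `Fc1ccc([N:5]=[N+:7]=[N-:2])cc1.c1cc(C[C:9]#[CH:3])co1>>Fc1ccc(-[n:5]2[n:7][n:2][cH:3][c:9]2Cc2ccoc2)cc1`, how far does the barrier differ from one level of theory to another?

Tutor: Start with the bonds. Two bonds have to be made, N5-C9 and N2-C3, and the drawing shows no bond that breaks outright. N5 is the azide nitrogen that carries the fluorophenyl ring, and N2 is the nitrogen at the far end of the azide. C9 is the alkyne carbon that carries the methylene link to the furan ring, and C3 is the alkyne carbon that carries a hydrogen. Read across the arrow, the two ends of the azide close onto the two ends of the alkyne. The product holds a new five-membered ring of three nitrogens and two carbons.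

The step drawn here, read from left to right, is a 1,3-dipolar cycloaddition of an azide to an alkyne.

The saddle point of this step and the minima on both sides were optimised at B3LYP-D3(BJ)/def2-SVP. Every other level in this answer is a single point on those geometries.

That leaves several open questions. Going from the geometry's own level to each of the others, which way does the barrier shift, and by how much? What does the dispersion term do? How high is the barrier at each level? And what is the reaction energy at each?

Unless something else is named, barriers are counted from the separated molecules and given in electronic energy, in the gas phase, at B3LYP-D3(BJ)/def2-SVP.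

Take the shifts before the barriers, one level at a time. Begin with B3LYP/6-31G(d). In electronic energy in the gas phase, the change from B3LYP-D3(BJ)/def2-SVP to B3LYP/6-31G(d)//B3LYP-D3(BJ)/def2-SVP raises the barrier, counted from the separated molecules, by 10.1 kcal/mol.

Now the dispersion term. At B3LYP-D3(BJ)/def2-SVP, in electronic energy, the D3(BJ) dispersion term lowers the barrier, counted from the separated molecules, by 12.2 kcal/mol.

Next comes M06-2X/6-311+G(d,p). In electronic energy in the gas phase, the change from B3LYP-D3(BJ)/def2-SVP to M06-2X/6-311+G(d,p)//B3LYP-D3(BJ)/def2-SVP raises the barrier, counted from the separated molecules, by 5.6 kcal/mol.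

Then the basis set changes to give M06-2X/def2-TZVP. In electronic energy in the gas phase, the change from B3LYP-D3(BJ)/def2-SVP to M06-2X/def2-TZVP//B3LYP-D3(BJ)/def2-SVP raises the barrier, counted from the separated molecules, by 9.6 kcal/mol.

The remaining level is ωB97M-V/def2-TZVP. In electronic energy in the gas phase, the change from B3LYP-D3(BJ)/def2-SVP to ωB97M-V/def2-TZVP//B3LYP-D3(BJ)/def2-SVP raises the barrier, counted from the separated molecules, by 6.4 kcal/mol.

Now the barriers themselves, level by level. With the saddle point and the minima on both sides kept as optimised at B3LYP-D3(BJ)/def2-SVP, the barrier in electronic energy above the separated molecules in the gas phase comes to 11.8 kcal/mol at B3LYP-D3(BJ)/def2-SVP, 21.9 kcal/mol at B3LYP/6-31G(d), 24.0 kcal/mol at B3LYP/def2-SVP, 17.4 kcal/mol at M06-2X/6-311+G(d,p), 21.4 kcal/mol at M06-2X/def2-TZVP and 18.2 kcal/mol at ωB97M-V/def2-TZVP.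

Last, the reaction energies, for the closed ring against the azide and the alkyne. The calculation has a -72.3 kcal/mol reaction energy at B3LYP-D3(BJ)/def2-SVP in the gas phase, in electronic energy, between the separate, relaxed molecules of the two sides. The next pair of levels brings a -66.4 kcal/mol reaction energy at B3LYP/6-31G(d)//B3LYP-D3(BJ)/def2-SVP in the gas phase, in electronic energy, between the separate, relaxed molecules of the two sides and a -63.7 kcal/mol reaction energy at B3LYP/def2-SVP//B3LYP-D3(BJ)/def2-SVP in the gas phase, in electronic energy, between the separate, relaxed molecules of the two sides. After them stand a -72.0 kcal/mol reaction energy at M06-2X/6-311+G(d,p)//B3LYP-D3(BJ)/def2-SVP in the gas phase, in electronic energy, between the separate, relaxed molecules of the two sides and a -68.7 kcal/mol reaction energy at M06-2X/def2-TZVP//B3LYP-D3(BJ)/def2-SVP in the gas phase, in electronic energy, between the separate, relaxed molecules of the two sides. The list closes with a -72.9 kcal/mol reaction energy at ωB97M-V/def2-TZVP//B3LYP-D3(BJ)/def2-SVP in the gas phase, in electronic energy, between the separate, relaxed molecules of the two sides.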